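Could you show me how much the barrier of this step depends on the level of theory?

Gladly; start with the ring in which the bonds change, and with the reaction as drawn: `C[CH:3]=[CH2:1].N=[C:7]=[O:8]>>[H]/N=[C:7]1/[O:8][CH:3](C)[CH2:1]1`. At the saddle point the reacting atoms C1, C3, O8 and C7 form a ring of four atoms. Now read the two sides of the arrow atom by atom. On the left, `[CH2:1]=[CH:3]C` carries a double bond between C3 and C1, with the methyl group on C3 and C1 as the methylene end. In `N=[C:7]=[O:8]`, C7 stands between the nitrogen and O8 and is doubly bonded to each. On the right, C1-C7 is a new bond and C3-O8 is a new bond. C3-C1 drops to a single bond, and C7-O8 drops to a single bond. The nitrogen, with its hydrogen, stands outside the new ring, on C7.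

The saddle point and the minima on both sides were optimised at B3LYP-D3(BJ)/def2-SVP, and every other level here is a single point on those structures. Three other levels come in: B3LYP/def2-SVP, M06-2X/def2-TZVP and ωB97M-V/def2-TZVP. Which way does each of them shift the barrier, and by how much? And how high does the barrier stand at each level?

One convention comes in at this point: the level is B3LYP-D3(BJ)/def2-SVP in the gas phase and the energies are given in electronic energy, unless something else is named; a barrier is counted from the separated molecules.

Begin with the dispersion term. At B3LYP-D3(BJ)/def2-SVP, in electronic energy, the D3(BJ) dispersion term lowers the barrier, counted from the separated molecules, by 4.1 kcal/mol. Now the two remaining levels. Going from B3LYP-D3(BJ)/def2-SVP to M06-2X/def2-TZVP//B3LYP-D3(BJ)/def2-SVP, in electronic energy in the gas phase, raises the barrier, counted from the separated molecules, by 4.9 kcal/mol. Going from B3LYP-D3(BJ)/def2-SVP to ωB97M-V/def2-TZVP//B3LYP-D3(BJ)/def2-SVP, in electronic energy in the gas phase, raises the barrier, counted from the separated molecules, by 3.0 kcal/mol.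

Those are the shifts; now the barriers themselves, in the same order of levels. The starting point is a barrier in electronic energy above the separated molecules at B3LYP-D3(BJ)/def2-SVP in the gas phase that comes to 47.8 kcal/mol. Behind the first shift stands a barrier in electronic energy above the separated molecules at B3LYP/def2-SVP//B3LYP-D3(BJ)/def2-SVP in the gas phase that comes to 51.9 kcal/mol. For the second shift the calculation has a barrier in electronic energy above the separated molecules at M06-2X/def2-TZVP//B3LYP-D3(BJ)/def2-SVP in the gas phase that comes to 52.7 kcal/mol. The third shift brings us to a barrier in electronic energy above the separated molecules at ωB97M-V/def2-TZVP//B3LYP-D3(BJ)/def2-SVP in the gas phase that comes to 50.8 kcal/mol.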